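Which bonds change in this step, and how far apart do two kinds of calculation put its barrier?

One bond has to be made and one broken in `C[N@+:2](c1ccc(F)cc1)([CH2:4][C:7]#[CH:1])[O-:5]>>C[N:2](c1ccc(F)cc1)[O:5][CH:1]=[C:7]=[CH2:4]`: C1-O5 forms and C4-N2 breaks. As drawn, from left to right, this step is a [2,3] shift of propargylamine N-oxides to O-allenyl hydroxylamines. In the reactant, N2 carries a formal positive charge and four different groups: a methyl group, a phenyl ring with fluorine para to N2, the oxygen O5 with a formal negative charge, and the methylene carbon C4. From C4 the chain runs on to C7, which is triple-bonded to the terminal carbon C1, and C1 bears one hydrogen. Counted along the chain, O5, N2, C4, C7 and C1 are five atoms in a row. In the product, N2 and O5 carry no formal charge, and O5 links N2 to C1. C1-C7, a triple bond in the reactant, is a double bond in the product, and C7-C4 rises to a double bond. C1, C7 and C4 now form an allene: C1 bears O5 and its hydrogen, and C4 is a methylene end.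

Both barriers are electronic energies in the gas phase, counted from the reactant at its lowest located minimum, on geometries from B3LYP-D3(BJ)/def2-SVP. From M06-2X/def2-TZVP to ωB97M-V/def2-TZVP this step's barrier goes from 24.4 kcal/mol to 23.1 kcal/mol: by -1.3 kcal/mol. Of its class 36 steps are computed alike: for them that move has a median of -2.0 kcal/mol, and eight of ten lie between -2.7 kcal/mol and -1.0 kcal/mol: this step lies inside that span. For a next step computed alike, put the ωB97M-V/def2-TZVP barrier at the M06-2X/def2-TZVP barrier plus the class's median, allowance 1.0 kcal/mol: eight of ten or more of the steps counted came within the allowance. Left as they are, this step's two barriers are 1.3 kcal/mol apart; after the median is added the sum, 22.4 kcal/mol, stands 0.7 kcal/mol away, within the allowance. This step belongs to the 36 steps counted.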